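`O=[N+]([O-])c1ccc([C:9]#[N+:5][CH2-:8])cc1.FC(F)[C:3]#[CH:6]>>O=[N+]([O-])c1ccc([C:9]2=[N:5][CH2:8][CH:6]=[C:3]2C(F)F)cc1`

`O=[N+]([O-])c1ccc([C:9]#[N+:5][CH2-:8])cc1.c1cc([C:3]#[CH:6])co1>>O=[N+]([O-])c1ccc([C:9]2=[N:5][CH2:8][CH:6]=[C:3]2c2ccoc2)cc1`

Read from left to right, both reactions drawn here are of one class: each is a 1,3-dipolar cycloaddition of a nitrile ylide to an alkyne.

A single group separates the two structures: the substituent on C3 of the alkyne. In the difluoromethyl member it is one carbon bearing two fluorines and a hydrogen; in the 3-furyl member it is a five-membered ring of four carbons and one oxygen, joined to C3 through the ring carbon at position three. The nitrile ylide is the same in both members. Its reacting chain runs from C9 through the nitrogen N5 to the methylene end C8; as drawn, N5 carries the positive charge, C8 the negative charge, and C9 is triply bonded to N5. C9 also bears a benzene ring with a nitro group para to it. The partner in each member is a terminal alkyne, with a hydrogen on C6. In both members two bonds form, C9-C3 and C8-C6, and no bond is drawn as breaking. C3-C6, triple in the alkyne, is a double bond in the product, and C9-N5 is a double bond there too. The changed group sits directly on C3, an atom of the new bond C9-C3. Each product has a five-membered ring of C9, N5, C8, C6 and C3, with the nitrophenyl group on C9, the changed group on C3, and C8 as a ring methylene.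

Which barrier is the lower is said only for gaps over 1.0 kcal/mol; the zero of both barriers is the separated molecules; the numbers compared are electronic energies in the gas phase; the energies at both levels rest on the geometries optimised at B3LYP-D3(BJ)/def2-SVP.

The difluoromethyl member's barrier stands at 3.6 kcal/mol and the 3-furyl member's at 8.1 kcal/mol at M06-2X/def2-TZVP; the gap is 4.5 kcal/mol, and the lower barrier is the difluoromethyl member's.

For the difluoromethyl member the barrier at ωB97M-V/def2-TZVP is 2.7 kcal/mol, for the 3-furyl member it is 8.4 kcal/mol; between the two lies a gap of 5.7 kcal/mol, the difluoromethyl member being the lower.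

The difluoromethyl member's barrier moves by -0.9 kcal/mol from M06-2X/def2-TZVP to ωB97M-V/def2-TZVP, the 3-furyl member's by +0.3 kcal/mol; with its sign, as the 3-furyl member's barrier less the difluoromethyl member's, the gap reads +4.5 kcal/mol and then +5.7 kcal/mol: a move of 1.2 kcal/mol.

Over 173 counted pairs, made of 185 reactions of this class, 0.4 kcal/mol is the median size of a barrier's move and 0.2 kcal/mol that of a gap's; eight of ten gaps move by 0.3 kcal/mol or less; of the 101 pairs whose gap is called at M06-2X/def2-TZVP, the order is kept at ωB97M-V/def2-TZVP by 97, turned round by none and too close to call for 4; this pair is among those counted.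

Should a further pair of this class come up, the estimate of the gap at ωB97M-V/def2-TZVP is the gap at M06-2X/def2-TZVP, to within 0.3 kcal/mol in eight cases of ten; the barriers themselves move at least twice as far: 0.4 kcal/mol in the median against 0.2 kcal/mol; these numbers are on the change of level alone, not on how true either level is.

This pair's gap moves by 1.2 kcal/mol, beyond the 0.3 kcal/mol that eight of ten keep; and the order stands: the lower barrier is the difluoromethyl member's at M06-2X/def2-TZVP and at ωB97M-V/def2-TZVP.

How often such an estimate holds was counted on some computed cases of the class; for further cases it may hold less often.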